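In `C[N-:6][N+:4]#[C:5]C(F)(F)F.O=C[CH:7]=[CH2:1]>>C[N:6]1[N:4]=[C:5](C(F)(F)F)[CH2:1][C@@H:7]1C=O`, a methyl group sits on N6 and a trifluoromethyl group on C5, with N4 between these two atoms. N6 bears a formal negative charge and N4 a formal positive one. On the other partner, a formyl group sits on C7, and C1 is a methylene end with two hydrogens. As drawn, from left to right, this step is a 1,3-dipolar cycloaddition of a nitrile imine to an alkene. The left side holds two molecules: the open chain `C[N-:6][N+:4]#[C:5]C(F)(F)F`, in which C5-N4 is drawn as a triple bond, and the aldehyde `[CH2:1]=[CH:7]C=O`, in which C1-C7 is drawn as a double bond. The right side holds one molecule, `C[N:6]1[N:4]=[C:5](C(F)(F)F)[CH2:1][C@@H:7]1C=O`, which carries no formal charge. Two bonds form: C5-C1 is a new bond between the carbon bearing the trifluoromethyl group and the methylene end, and N6-C7 is a new bond between the nitrogen bearing the methyl group and the carbon bearing the formyl group. C1-C7 drops to a single bond, and C5-N4 is drawn as a double bond on the product side. The ring of the product has five atoms, N6, N4, C5, C1 and C7, and its two nitrogens are neighbours. C7 is drawn as a stereocentre with one configuration. The geometries come from B3LYP-D3(BJ)/def2-SVP and stay the same at both levels; by reaction energy is meant the difference between the separate, relaxed molecules of the two sides; electronic energies in the gas phase are used throughout. For this step the calculation gives a reaction energy of -68.2 kcal/mol at M06-2X/def2-TZVP and of -71.3 kcal/mol at ωB97M-V/def2-TZVP; the shift is -3.1 kcal/mol. Over 323 counted steps of this class, the median shift is -3.4 kcal/mol and eight of ten fall between -4.1 kcal/mol and -2.9 kcal/mol; this step is among those counted and lies inside that span. On a further step of the class, the estimate of the reaction energy at ωB97M-V/def2-TZVP is the value at M06-2X/def2-TZVP less 3.4 kcal/mol, usually to within 0.7 kcal/mol, as far as that span reaches from the median; the margin is on the shift between the two levels alone, not on how accurate either level is. This step by the rule: -68.2 kcal/mol less 3.4 kcal/mol comes to -71.6 kcal/mol; at ωB97M-V/def2-TZVP the calculation gives -71.3 kcal/mol, 0.3 kcal/mol away, inside the margin.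

How often such an estimate holds was counted on some computed cases of the class; for further cases it may hold less often.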